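`Cl[C:8]#[N+:1][O-:7].COC(=O)[C:9]1=[CH:5]C(=O)C=CC1=O`

What does swapping the methoxycarbonyl group on C9 for a chloro group do to this ring-forming step?

Start with what stays the same. In both reactions the partner `[O-:7][N+:1]#[C:8]Cl` meets a six-membered ring that carries two ketone groups and two ring double bonds: the methoxycarbonyl member starts from `COC(=O)[C:9]1=[CH:5]C(=O)C=CC1=O`, the chloro member from `O=C1C=CC(=O)[C:9](Cl)=[CH:5]1`. The reacting atoms are also the same. On one side stand C8, which bears chlorine, then N1 and O7; on the other stand the ring carbons C5 and C9, joined by a double bond. Two bonds form, C8-C5 and O7-C9. C5-C9 drops to a single bond, and C8-N1 drops from a triple to a double bond. The product holds a new five-membered ring made of C5, C9, O7, N1 and C8.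

One thing differs, the group on C9. C9 gains a bond to O7 in this step, and the varied group sits directly on that atom. It stays there in the product, where C9 bears O7, C5, a ketone carbon and the group. C5, next to C9, carries a hydrogen in both reactions.

Three questions stand open. How high is the barrier for each member? What does the transition state look like around C9, where the group sits? And where does each step end?

For the numbers that follow, energies are given in electronic energy at ωB97M-V/def2-TZVP//B3LYP-D3(BJ)/def2-SVP in the gas phase, unless something else is named, and a barrier is counted from the separated molecules. In the calculation, going from the chloro member to the methoxycarbonyl member lowers the barrier in electronic energy above the separated molecules at ωB97M-V/def2-TZVP//B3LYP-D3(BJ)/def2-SVP in the gas phase by 2.7 kcal/mol, from 6.8 kcal/mol to 4.1 kcal/mol.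

Now the transition states, and with them one convention: by bond order is meant the Wiberg bond order in the IAO basis, at B3LYP-D3(BJ)/def2-SVP.

The group stands on C9. The new bond that ends on C9 is O7-C9, reaching from the oxygen of the partner. How long is it at each saddle point? Comparing the optimised structures, O7-C9 at the transition state of the chloro member, 2.43 Å, is longer than that bond at the transition state of the methoxycarbonyl member, 2.39 Å.

Then comes C8-C5, the new bond that ends on the neighbouring ring carbon. How long is that one, how far have the new bonds come, and how evenly do they grow? The two members are about the same in the C8-C5 distance, the mean share of their change in bond order that the two forming bonds have made and the synchronicity, all at the transition state.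

Where do the two saddle points lie on the path? In the calculation, the transition state is early in both members.

The other end of the step is the product, with the five-membered ring closed. At that end, the reaction energy in electronic energy between the separate, relaxed molecules of the two sides at ωB97M-V/def2-TZVP//B3LYP-D3(BJ)/def2-SVP in the gas phase for the methoxycarbonyl member, -52.7 kcal/mol, is lower than that for the chloro member, -51.6 kcal/mol.

Set beside the opening comparison, the barrier in electronic energy above the separated molecules at B3LYP-D3(BJ)/def2-SVP in the gas phase for the methoxycarbonyl member, -1.5 kcal/mol, is lower than that for the chloro member, 1.6 kcal/mol.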